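In `C[N:2]1[C:3](=O)[CH2:9][C@@:6]1(C)c1ccc(Br)cc1`, a methyl group sits on N2, a carbonyl oxygen on C3, C9 is a methylene, and C6 carries a methyl group and a bromophenyl ring. This molecule has a four-membered ring.

The step as drawn is `C[N:2]1[C:3](=O)[CH2:9][C@@:6]1(C)c1ccc(Br)cc1>>C[N:2]=[C:3]=O.C[C:6](c1ccc(Br)cc1)=[CH2:9]`. Across it, C9-C3 and C6-N2 break, C9-C6 rises to a double bond, and N2-C3 rises to a double bond.

The step drawn here, read from left to right, is a [2+2] cycloreversion of a beta-lactam to an alkene and an isocyanate.

How high is the saddle point between these two ends? And what becomes of that figure when the kind of energy or the starting point of the count is changed?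

The setting, unless another is named: electronic energy, ωB97M-V/def2-TZVP//B3LYP-D3(BJ)/def2-SVP, the gas phase, with a barrier measured from the reactant at its lowest located minimum. For the bare electronic energy, the calculation finds a barrier of 51.1 kcal/mol above the reactant at its lowest located minimum, in electronic energy at ωB97M-V/def2-TZVP//B3LYP-D3(BJ)/def2-SVP in the gas phase.

What does the vibrational ground state do to that figure? With zero-point energy, the step has a barrier of 49.0 kcal/mol above the reactant at its lowest located minimum, in electronic energy with zero-point energy at ωB97M-V/def2-TZVP//B3LYP-D3(BJ)/def2-SVP in the gas phase.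

And the thermal terms? Enthalpy comes next, with a barrier of 49.0 kcal/mol above the reactant at its lowest located minimum, in enthalpy at ωB97M-V/def2-TZVP//B3LYP-D3(BJ)/def2-SVP in the gas phase. The step in free energy has a barrier of 49.2 kcal/mol above the reactant at its lowest located minimum, in free energy (harmonic, 1 atm) at ωB97M-V/def2-TZVP//B3LYP-D3(BJ)/def2-SVP in the gas phase.

How are the soft vibrations handled? The treatment of low modes after Grimme gives each vibration an entropy between that of a harmonic oscillator and that of a free rotor, closer to the rotor the softer the vibration, and it keeps zero-point energy and enthalpy harmonic. This treatment yields a barrier of 48.9 kcal/mol above the reactant at its lowest located minimum, in free energy (low modes after Grimme, 1 atm) at ωB97M-V/def2-TZVP//B3LYP-D3(BJ)/def2-SVP in the gas phase.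

What happens on a change of standard state? The harmonic treatment then has a barrier of 49.2 kcal/mol above the reactant at its lowest located minimum, in free energy (harmonic, 1 M) at ωB97M-V/def2-TZVP//B3LYP-D3(BJ)/def2-SVP in the gas phase. The Grimme treatment in that state has a barrier of 48.9 kcal/mol above the reactant at its lowest located minimum, in free energy (low modes after Grimme, 1 M) at ωB97M-V/def2-TZVP//B3LYP-D3(BJ)/def2-SVP in the gas phase.

From where is the climb counted? One molecule stands on the left of the step, and all the figures so far start from its lowest minimum. The end of the path is a starting point of its own, and from there the step has a barrier of 51.1 kcal/mol above the minimum at the reactant end of the path, in electronic energy at ωB97M-V/def2-TZVP//B3LYP-D3(BJ)/def2-SVP in the gas phase.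

Where does the step lead? The path ends with a 13.0 kcal/mol reaction energy between the minima at the two ends of the path, in electronic energy at ωB97M-V/def2-TZVP//B3LYP-D3(BJ)/def2-SVP in the gas phase. The geometry method gives a 10.3 kcal/mol reaction energy between the minima at the two ends of the path, in electronic energy at B3LYP-D3(BJ)/def2-SVP in the gas phase.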